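Bonds to make and break in `CS[C:1]([S:8][CH2:9][CH:5]=[CH2:4])=[CH2:7]>>CS[C:1](=[S:8])[CH2:7][CH2:4][CH:5]=[CH2:9]`: C7-C4 forms, S8-C9 breaks. Those two change the skeleton; the rest is bookkeeping of bond order.

Reactant side: C1 carries a methylthio group, S8, and a double bond to the methylene end C7. S8 has two single bonds, one to C1 and one to C9. From C9 the chain runs on to C5, and C5 is double-bonded to the methylene end C4. Written out as a chain, that is C7, C1, S8, C9, C5, C4: six atoms, a double bond at each end, S8-C9 in the middle. The new bond joins the two ends of that chain, and the bond that is lost is the one in its middle.

Product side: C1 still holds the methylthio group, but S8 is now double-bonded to C1 and has nothing else attached. C7 has become a methylene link in a carbon chain that runs from C1 through C7 and C4 to C5, and C5 is double-bonded to C9. The three-carbon unit C9, C5, C4 has turned end for end: in the reactant it is attached to S8 through C9, in the product it is attached to C7 through C4, and C9 is the free methylene end.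

Now the order changes. C1-S8 rises to a double bond and C7-C1 drops to a single bond. At the other end of the chain, C9-C5 rises to a double bond and C5-C4 drops to a single bond. The methylthio group on C1 stays a spectator as drawn: none of its bonds changes. Both end structures are open chains with no ring as drawn. At the saddle point the six atoms of the chain form a ring, and its shape is a chair.

Each number in a solvent rests on single points at the gas-phase geometries, in electronic energy at B3LYP-D3(BJ)/def2-SVP, and is set against the gas phase; the barrier is counted from the minimum at the reactant end of the path; up to 0.5 kcal/mol counts as about the same. For this step the calculation finds a barrier of 16.2 kcal/mol in the gas phase. Acetonitrile lowers the barrier by 0.4 kcal/mol in the conductor-like model and lowers it by 1.0 kcal/mol in SMD: the first counts as about the same as in the gas phase. Toluene lowers the barrier by 0.2 kcal/mol in the conductor-like model and lowers it by 0.8 kcal/mol in SMD: the first counts as about the same as in the gas phase. In the conductor-like model the barrier comes out about the same in acetonitrile and in toluene: 0.2 kcal/mol apart. Charges are IAO charges. The labelled atoms are C1, C4, C5, C7, S8 and C9 as drawn, the six atoms of the chain, and at them C7-C4 forms, S8-C9 breaks, C1-S8 and C9-C5 rise to double bonds, and C7-C1 and C5-C4 drop to single bonds. Signs aside, the labelled atoms bear 0.18 e less charge at the transition state than at the reactant end of the path. Take 100 steps computed alike whose labelled atoms bear over 0.10 e less charge, signs aside, at the transition state: acetonitrile in the conductor-like model lowers the barrier in 31 of them, leaves it about the same in 35 and raises it in 34; this step is among the 35 with about the same barrier; in SMD acetonitrile lowers this step's barrier.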